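`C1[N:2](CCNc2nnc(-c3ccccc3)cc2C)CCC(C1)O.[CH2:9]([Br:3])C=C`

Let us put the two changes on the board: N2-C9 forms and C9-Br3 breaks, in `C1[N:2](CCNc2nnc(-c3ccccc3)cc2C)CCC(C1)O.[CH2:9]([Br:3])C=C>>C=C[CH2:9][N@+:2]1(CCNc2nnc(-c3ccccc3)cc2C)CC[C@H](O)CC1.[Br-:3]`. The change drawn is a displacement of halide from an alkyl halide by a tertiary amine.

Now we read the partners. The substrate holds a six-membered saturated ring with one nitrogen, and a hydroxyl group sits on the ring carbon opposite that nitrogen. That ring nitrogen is N2. It has three carbon neighbours in the reactant: two in the ring and one in a two-carbon chain. The chain runs to a secondary amine nitrogen, and that nitrogen stands on a second six-membered ring holding two adjacent nitrogens, a methyl group and a phenyl group. In the allyl bromide, C9 is a methylene carbon with Br3 on one side and a vinyl group on the other. In the product, N2 has four carbon neighbours and a formal positive charge, and Br3 is a bromide anion.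

What does the saddle point look like with these groups on N2 and C9? How far apart do the reacting atoms stand there? The optimised structure has 2.04 Å for N2-C9 and 2.52 Å for C9-Br3 at the saddle. Beside these we set C9-Br3 measuring 1.96 Å at the path's reactant end and N2-C9 measuring 1.51 Å at the path's end.

How do the three atoms stand to one another? The calculation finds N2-C9-Br3 at 165° in the transition state.

N2-C9 and C9-Br3 join different pairs of elements, and we want a second measure: GFN2-xTB supplied charges and Wiberg bond orders. How far has each bond changed at the transition state? We find an N2-C9 bond order of 0.32 at the saddle and a C9-Br3 bond order of 0.47.

Which partner gives up charge, and which takes it up? In the calculation, the substrate has given up charge at the saddle point, and the allyl bromide has taken up charge at the saddle point.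

That leaves the height of the step. The origin of energies and coordinates is a neural network potential named OrbMol v2. For what comes now, barriers count from the complex of the two partners, in gas-phase electronic energy, unless noted. How high is the climb to this saddle point? The calculation yields a 22.4 kcal/mol barrier. The path was traced from one initial conformer. The potential aims to copy ωB97M-V/def2-TZVPD.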